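Here is the step: `[Au+:5]<-1(<-[C:4](#[C:1]1c1cc(C(=O)Nc2cc(ccc2O)-c2ccccc2)ccc1[NH2:3])C)<-[P:2](C)(C)C>>[Au:5]([C:1]1=[C:4](C)[NH2+:3]c2ccc(cc12)C(Nc1c(ccc(-c2ccccc2)c1)O)=O)<-[P:2](C)(C)C`. Begin at the end phenyl ring and walk inward. It is bonded to a phenol ring, and that ring carries the nitrogen of an amide. The amide carbonyl sits on another benzene ring, which holds the amine N3 and, on the neighbouring ring carbon, the alkyne carbon C1. Across the triple bond, C4 carries a methyl group, and the gold Au5 holds C1 and C4 side-on. What else sits on the metal? At the start Au5 bears trimethylphosphine. The step is the closure of a five-membered ring by a neighbouring heteroatom on a gold-bound alkyne. As drawn, C4-N3 forms, and Au5-C4 breaks. The structures and energies were produced by a neural network potential named OrbMol v2. The complex is a cation with one charge, treated without a counterion.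

The forecaster saw the structures, the type of step, the method and a remark on the start, and no number. The forecaster took the cationic gold as a strong pi acid, tempered a little by the donating phosphine, and judged the bound alkyne very electrophilic. The forecaster judged attack at C4 apt, as gold could then slip toward C1 into a vinyl gold bond while the methyl group helped C4 hold positive character. N3 seemed a weak nucleophile, its lone pair partly delocalised into the ring and further weakened by the amide carbonyl para to it. The forecaster reasoned that the endo closure was awkward as well, with N3 having to reach across the rigid ortho framework, bending the alkyne and pyramidalising the nitrogen, and expected a real but moderate barrier. The forecaster reasoned that the product was still no neutral indole, as N3 kept both hydrogens, yet judged that a sigma carbon-nitrogen bond and a strong vinyl gold bond in place of a pi complex promised a clearly downhill step. From an exothermic step the forecaster expected a fairly early saddle, with C4-N3 still long and gold already well slipped from C4.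

What did the calculation find? OrbMol v2 aims to copy ωB97M-V/def2-TZVPD; a small network trained at this level on like steps corrected its electronic energies. Zero-point energy is left out of the electronic energies. Values are gas-phase electronic energy, counted from the starting form, except where stated. The path crosses a saddle point 16.7 kcal/mol above the start in electronic energy. The path started from a single starting conformer. For the barrier in electronic energy the guess came to 13.0 kcal/mol, 3.7 kcal/mol too low. Where does the path end? The second minimum sits 3.8 kcal/mol below the first in electronic energy. The guess of -12.0 kcal/mol for the end minus the start in electronic energy came out 8.2 kcal/mol too low. What of the free energy? You get 15.9 kcal/mol as the free energy of activation at 298 K and one atmosphere (low modes treated after Grimme). The thermal terms were taken from the uncorrected potential. The free energy of the step at 298 K comes to -0.3 kcal/mol.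

What does the alkyne do along the way? C1-C4 is 1.26 Å at the top, against 1.22 Å at the outset and 1.33 Å at the finish. At the top the angle Au5-C1-C4 comes to 109°; it is 76° at the outset and 128° at the finish. Au5-C1 goes from 2.30 Å at the outset to 2.11 Å at the top and to 2.07 Å at the finish. And the phosphine? Au5-P2 is 2.30 Å at the outset, 2.30 Å at the top and 2.31 Å at the finish. At the top the angle P2-Au5-C1 is 173°, at the finish 178°. How long is the new bond? C4-N3 is 2.33 Å at the top and 1.52 Å at the finish. For C4-N3 at the transition state the guess was 2.05 Å, 0.28 Å too short. And the bond that breaks? At the outset Au5-C4 is 2.33 Å, at the top 2.78 Å, at the finish 3.07 Å. For Au5-C4 at the saddle the forecast stood at 2.65 Å, 0.13 Å too short.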